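The bonds to be made in `C[N:2]=[N+:7]=[N-:6].C1COC([C:9]#[N:3])O1>>C[n:2]1[n:7][n:6][n:3][c:9]1C1OCCO1` are N2-C9 and N6-N3. N2 carries the methyl group and is joined to N7, which is joined to N6, so N2 and N6 are the two ends of a three-atom chain. N7 bears the formal positive charge and N6 the formal negative one. C9 and N3 are the two atoms of the cyano group, and C9 also carries a ring with two oxygen atoms. Each end of the chain meets one atom of the cyano group: N2 meets C9, and N6 meets N3. The drawing shows no bond that comes apart. The atoms of N2-N7, N7-N6 and C9-N3 stay joined, and in the calculation the order of each of these bonds goes down along the path. At the transition state the reacting atoms form a ring of five atoms. The product ring runs N2, N7, N6, N3, C9 and back to N2.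

The step drawn here, read from left to right, is a 1,3-dipolar cycloaddition of an organic azide to a cyano group.

How high is the climb to that saddle point? What number stands for it when the kind of energy changes, and what number when the same structures go to another level? An answer needs a convention. For what comes next, unless the sentence names something else, read every energy as electronic energy at ωB97M-V/def2-TZVP on geometries from B3LYP-D3(BJ)/def2-SVP in the gas phase and every barrier as measured from the separated molecules. The calculation gives the step a barrier that comes to 21.7 kcal/mol above the separated molecules, in electronic energy at ωB97M-V/def2-TZVP//B3LYP-D3(BJ)/def2-SVP in the gas phase.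

The vibrations enter with a barrier that comes to 22.7 kcal/mol above the separated molecules, in electronic energy with zero-point energy at ωB97M-V/def2-TZVP//B3LYP-D3(BJ)/def2-SVP in the gas phase. Thermal terms then lead to a barrier that comes to 22.1 kcal/mol above the separated molecules, in enthalpy at ωB97M-V/def2-TZVP//B3LYP-D3(BJ)/def2-SVP in the gas phase. The barrier, counted from the separated molecules, moves by 0.4 kcal/mol when enthalpy takes the place of electronic energy at B3LYP-D3(BJ)/def2-SVP in the gas phase: the two values count as about the same. The next quantity is a barrier that comes to 34.9 kcal/mol above the separated molecules, in free energy (harmonic, 1 atm) at ωB97M-V/def2-TZVP//B3LYP-D3(BJ)/def2-SVP in the gas phase. The barrier, counted from the separated molecules, rises by 13.2 kcal/mol when free energy (harmonic, 1 atm) takes the place of electronic energy at B3LYP-D3(BJ)/def2-SVP in the gas phase. A different treatment of the low modes brings a barrier that comes to 35.6 kcal/mol above the separated molecules, in free energy (low modes after Grimme, 1 atm) at ωB97M-V/def2-TZVP//B3LYP-D3(BJ)/def2-SVP in the gas phase. The barrier, counted from the separated molecules, rises by 13.9 kcal/mol when free energy (low modes after Grimme, 1 atm) takes the place of electronic energy at B3LYP-D3(BJ)/def2-SVP in the gas phase.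

A standard state names the condition at which each species is taken to stand when its free energy is quoted, and for dissolved species that condition is a fixed molar concentration. With that reference the harmonic treatment gives a barrier that comes to 33.0 kcal/mol above the separated molecules, in free energy (harmonic, 1 M) at ωB97M-V/def2-TZVP//B3LYP-D3(BJ)/def2-SVP in the gas phase. The barrier, counted from the separated molecules, rises by 11.3 kcal/mol when free energy (harmonic, 1 M) takes the place of electronic energy at B3LYP-D3(BJ)/def2-SVP in the gas phase. The low-mode treatment gives a barrier that comes to 33.7 kcal/mol above the separated molecules, in free energy (low modes after Grimme, 1 M) at ωB97M-V/def2-TZVP//B3LYP-D3(BJ)/def2-SVP in the gas phase. The barrier, counted from the separated molecules, rises by 12.0 kcal/mol when free energy (low modes after Grimme, 1 M) takes the place of electronic energy at B3LYP-D3(BJ)/def2-SVP in the gas phase.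

What happens to the number when the structures stay fixed and only the level of theory changes? Keeping the structures of the saddle point and of the minima on both sides as B3LYP-D3(BJ)/def2-SVP gave them, the barrier in electronic energy above the separated molecules in the gas phase is 15.9 kcal/mol at B3LYP-D3(BJ)/def2-SVP, 21.2 kcal/mol at B3LYP/6-31G(d), 24.3 kcal/mol at M06-2X/def2-TZVP and 21.7 kcal/mol at ωB97M-V/def2-TZVP. Each of two levels can be set against the level of the geometry. Going from B3LYP-D3(BJ)/def2-SVP to B3LYP/6-31G(d)//B3LYP-D3(BJ)/def2-SVP, in electronic energy in the gas phase, raises the barrier, counted from the separated molecules, by 5.3 kcal/mol. Going from B3LYP-D3(BJ)/def2-SVP to M06-2X/def2-TZVP//B3LYP-D3(BJ)/def2-SVP, in electronic energy in the gas phase, raises the barrier, counted from the separated molecules, by 8.4 kcal/mol.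

Where does the step lead? The path has a reaction energy that comes to -29.3 kcal/mol between the minima at the two ends of the path, in electronic energy at B3LYP-D3(BJ)/def2-SVP in the gas phase. It also has a reaction energy that comes to -32.0 kcal/mol between the minima at the two ends of the path, in electronic energy at ωB97M-V/def2-TZVP//B3LYP-D3(BJ)/def2-SVP in the gas phase.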